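`COC(=O)[N-:6]/[N+:8](C)=[N:2]/C.CO[C:1]#[CH:5]>>COC(=O)[N:6]1[N:8](C)[N:2](C)[CH:5]=[C:1]1OC`

`C/[N:2]=[N+:8](\C)[N-:6]C(=O)C(F)(F)F.CO[C:1]#[CH:5]>>CO[C:1]1=[CH:5][N:2](C)[N:8](C)[N:6]1C(=O)C(F)(F)F`

The two reactions shown share their class: either one, taken from left to right as drawn, is a 1,3-dipolar cycloaddition of an azimine to an alkyne.

One thing differs between the two structures: the group on N6 is methoxycarbonyl in the methoxycarbonyl member and trifluoroacetyl in the trifluoroacetyl member. The carbonyl carbon of that group carries a methoxy group in the first and a trifluoromethyl group in the second.

Two molecules stand on the left-hand side of each reaction. One is the azimine, a chain of three nitrogens. N2 at one end carries a methyl group and has a double bond to N8. N8 in the middle carries a methyl group and a formal plus charge. N6 at the other end carries the formal minus charge and the changed group. The other molecule is the alkyne, with a methoxy group on C1 and a hydrogen on C5.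

One molecule stands on the right-hand side of each reaction: a five-membered ring of N6, N8, N2, C5 and C1, with no formal charges. It has two bonds that the left-hand side lacks, N2-C5 and N6-C1. No bond is gone outright: N2-N8 drops to a single bond, and C5-C1 drops to a double bond.

The changed group stands directly on N6 on both sides, on an atom whose bonds change. On the left-hand side N6 is an end of the nitrogen chain; on the right-hand side it is a ring atom, bonded to N8 and C1.

Reactants and products keep the structures optimised at B3LYP-D3(BJ)/def2-SVP, at whichever level their energy is computed; both reaction energies are defined alike: the difference between the separate, relaxed molecules of the two sides, with the left-hand side subtracted; what is compared throughout is the electronic reaction energy in the gas phase; lower means further towards the negative; at 1.0 kcal/mol or less apart, two reaction energies are too close to call.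

Taken at B3LYP-D3(BJ)/def2-SVP, the reaction energy is -69.7 kcal/mol in the methoxycarbonyl member's case and -69.5 kcal/mol in the trifluoroacetyl member's; the two differ by 0.2 kcal/mol: too close to call.

The methoxycarbonyl member has a reaction energy of -69.7 kcal/mol at ωB97M-V/def2-TZVP, the trifluoroacetyl member one of -66.9 kcal/mol; the two differ by 2.8 kcal/mol, with the methoxycarbonyl member the lower.

The difference, the trifluoroacetyl member's reaction energy less the methoxycarbonyl member's, is what a formal exchange would cost or give: the trifluoroacetyl member's reaction forwards together with the methoxycarbonyl member's backwards.

Putting ωB97M-V/def2-TZVP in place of B3LYP-D3(BJ)/def2-SVP shifts the methoxycarbonyl member's reaction energy by 0.0 kcal/mol and the trifluoroacetyl member's by +2.6 kcal/mol; the difference was +0.2 kcal/mol and becomes +2.8 kcal/mol: a change of 2.6 kcal/mol.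

Within the class (570 counted pairs from 377 reactions), by size, reaction energies shift by 1.6 kcal/mol in the median and differences change by 1.1 kcal/mol; eight in ten differences change by no more than 2.0 kcal/mol; of 447 pairs with a lower member at B3LYP-D3(BJ)/def2-SVP, that member is still the lower at ωB97M-V/def2-TZVP in 417, the other one in 1, and the call is too close in 29; the pairs counted for the class include this pair.

On a further pair from this class, carry the difference at B3LYP-D3(BJ)/def2-SVP over unchanged; eight times out of ten the difference at ωB97M-V/def2-TZVP lies within 2.0 kcal/mol of that; in 417 of the 447 ranked pairs the lower member stays the same; a difference changes by 1.1 kcal/mol in the median, a reaction energy on its own shifts by 1.6 kcal/mol: more, though not twice as much; what is measured is the change of level, not the error of either level.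

For this pair the rule is off by 2.6 kcal/mol, a miss outside the 2.0 kcal/mol that covers eight pairs in ten; and a ranking is possible at ωB97M-V/def2-TZVP (the methoxycarbonyl member lower) but not at B3LYP-D3(BJ)/def2-SVP.

How often such an estimate holds was counted on some computed cases of the class; for further cases it may hold less often.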